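We put the step on the board: `Nc1nc(Nc2cccc([C:4]#[CH:7])c2)c2cc(CCc3ccccc3)[nH]c2n1.C1CCC([N:3]=[N+:6]=[N-:8])CC1>>Nc1nc(Nc2cccc(-[c:4]3[cH:7][n:3](C4CCCCC4)[n:6][n:8]3)c2)c2cc(CCc3ccccc3)[nH]c2n1`. C7-N3 and C4-N8 have to form, and these are the new bonds we care about. In the reactants C7-C4 is drawn as a triple bond, while N3-N6 and N6-N8 are drawn as double bonds. In kind, the step is a cycloaddition of an azide to a terminal alkyne that gives the 1,4-triazole.

Now we look at what sits on the reacting atoms. C4 carries the benzene ring of the substrate, and C7 carries a hydrogen. The benzene ring also holds, meta to C4, an amine nitrogen that links it to a fused bicyclic heterocycle with an amino group and a phenylethyl chain. N3 carries the cyclohexyl ring, N6 bears the formal positive charge and N8 the formal negative charge. The product has a new five-membered ring, with the benzene ring and the cyclohexyl ring as its substituents.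

So what do we ask of the transition state? How long are the new bonds there, and which of them is the shorter? How far have the drawn multiple bonds moved from their forms in the reactants? The source of both energies and geometries is a neural network potential named OrbMol v2. The potential aims to copy ωB97M-V/def2-TZVPD. Energies and geometries both carry a correction from a small network taught on related steps at the potential's target DFT level.

We take the lengths now. C7-N3 at the transition state, 2.08 Å, is shorter than C4-N8, 2.20 Å. The other picture, on the product side, has C7-N3 at 1.35 Å at the product end of the path and C4-N8 measuring 1.36 Å at the path's end.

For the bonds themselves we need one more measure, and the charges and the Wiberg bond orders are those of GFN2-xTB. For the new bonds, the computation gives a bond order of 0.29 for C7-N3 in the transition state and a bond order of 0.24 for C4-N8. For the remaining bonds on our list, the optimised structure shows a bond order of 2.53 for C7-C4, a bond order of 1.44 for N3-N6 and a bond order of 2.11 for N6-N8.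

That leaves the energies. Barriers count from the isolated molecules, as gas-phase electronic energy. How high does the barrier lie, then? The computation yields a barrier of 19.7 kcal/mol. And where does the step finish? It closes with a reaction energy of -77.9 kcal/mol between the separate, relaxed molecules of the two sides. The path started from a single starting conformer.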